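`CS[C:6](=[S:9])[O:2][c:5]1ccccc1C(F)F>>CS[C:6]([S:9][c:5]1ccccc1C(F)F)=[O:2]`

`CS[C:6](=[S:9])[O:2][c:5]1ccccc1-c1ccc(Br)cc1>>CS[C:6]([S:9][c:5]1ccccc1-c1ccc(Br)cc1)=[O:2]`

Each of the two reactions drawn here, read from left to right, is a 1,3 shift of an aryl group from oxygen to sulfur in O-aryl thiono compounds.

What stays the same in both reactions is the reacting core. A benzene ring carbon, C5, carries O2, and O2 is bonded to the thiocarbonyl carbon C6. This carbon also bears a methylsulfanyl group and is doubly bonded to S9. In each reaction the C5-S9 bond forms and the C5-O2 bond breaks. O2-C6 rises to a double bond, and C6-S9 drops to a single bond. The methylsulfanyl group is drawn alike on both sides of the arrow.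

The one group that is changed sits on the ring carbon directly bonded to C5, next to the atom at which one bond forms and another breaks. In the difluoromethyl member, that ring carbon bears a difluoromethyl group: one carbon with two fluorine atoms and one hydrogen. In the 4-bromophenyl member, it bears a second benzene ring, joined through a carbon-carbon bond, with bromine at the position opposite that link. The bromine stands further off from the reacting atoms. The first benzene ring carries no other group in either member. Each product is a carbonyl compound in which C6 holds O2 as its carbonyl oxygen and has two sulfur atoms: that of the methylsulfanyl group, and S9, which now links C6 to the substituted ring through C5.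

The two barriers have the same kind of zero: the reactant at its lowest located minimum; a gap is called only where it is larger than 1.0 kcal/mol; the numbers compared are electronic energies in the gas phase; both levels use one set of geometries, optimised at B3LYP-D3(BJ)/def2-SVP.

The difluoromethyl member comes to a barrier of 39.7 kcal/mol at B3LYP/def2-SVP, the 4-bromophenyl member to one of 40.1 kcal/mol: 0.4 kcal/mol apart, and so too close to call.

At B3LYP-D3(BJ)/def2-SVP the calculation gives 39.7 kcal/mol for the difluoromethyl member and 40.8 kcal/mol for the 4-bromophenyl member, a gap of 1.1 kcal/mol with the difluoromethyl member as the lower.

From B3LYP/def2-SVP to B3LYP-D3(BJ)/def2-SVP the difluoromethyl member's barrier moves by 0.0 kcal/mol and the 4-bromophenyl member's by +0.7 kcal/mol; the 4-bromophenyl member's barrier less the difluoromethyl member's makes a gap of +0.4 kcal/mol before the change and of +1.1 kcal/mol after, a move of 0.7 kcal/mol.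

With 160 pairs of 145 reactions of this class counted, a gap moves by 0.1 kcal/mol in the median where a barrier moves by 0.3 kcal/mol (sizes alone), and by 0.5 kcal/mol or less in eight pairs of ten; of the 48 pairs whose gap is called at B3LYP/def2-SVP, the order at B3LYP-D3(BJ)/def2-SVP is the same in 39, the reverse in none and too close to call in 9; this pair is among those counted.

Should a further pair of this class come up, the gap at B3LYP/def2-SVP stands for the gap at B3LYP-D3(BJ)/def2-SVP, give or take 0.5 kcal/mol in eight cases of ten; the barriers themselves move at least twice as far: 0.3 kcal/mol in the median against 0.1 kcal/mol; how true either level is lies outside these numbers.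

Here the gap moves by 0.7 kcal/mol, which is beyond the allowance of 0.5 kcal/mol; and an order that cannot be called at B3LYP/def2-SVP is called at B3LYP-D3(BJ)/def2-SVP: the lower barrier is the difluoromethyl member's.

How often such an estimate holds was counted on some computed cases of the class; for further cases it may hold less often.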